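Two bonds break in `C[N:7]1[C:2](=O)[CH2:5][C@:9]1(C)C#N>>C[N:7]=[C:2]=O.C[C:9](C#N)=[CH2:5]`: C5-C2 and C9-N7. No new bond joins atoms that were apart. The reactant holds one four-membered ring. C5-C2 and C9-N7 stand opposite each other in that ring. C5-C9 and N7-C2 are the other two ring bonds, and each rises to a double bond. C2 keeps its oxygen and N7 its methyl group, and that pair leaves as `C[N:7]=[C:2]=O`. C5 stays joined to C9, which keeps its methyl and cyano groups, and that pair leaves as `C[C:9](C#N)=[CH2:5]`.

As drawn, from left to right, this step is a [2+2] cycloreversion of a beta-lactam to an alkene and an isocyanate.

Between the ring and the two separate molecules stands a saddle point. How high is it? The setting, unless another is named: electronic energy, ωB97M-V/def2-TZVP//B3LYP-D3(BJ)/def2-SVP, the gas phase, with a barrier measured from the reactant at its lowest located minimum. For this step the calculation finds a barrier that comes to 59.1 kcal/mol above the reactant at its lowest located minimum, in electronic energy at ωB97M-V/def2-TZVP//B3LYP-D3(BJ)/def2-SVP in the gas phase. That is one correct way of quoting the barrier of this saddle point, and the same structures carry other correct numbers.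

Does the number hold still when the structures stay and only the method of scoring them changes? Five levels have been applied to the same geometries. On the geometries optimised at B3LYP-D3(BJ)/def2-SVP, the saddle point's and those of the minima on both sides, the barrier in electronic energy above the reactant at its lowest located minimum in the gas phase comes to 53.9 kcal/mol at B3LYP-D3(BJ)/def2-SVP, 60.6 kcal/mol at M06-2X/6-31G(d), 60.3 kcal/mol at ωB97X-D/6-311+G(d,p), 59.9 kcal/mol at ωB97X-D/def2-TZVP and 59.1 kcal/mol at ωB97M-V/def2-TZVP.

The first of those levels is the one on which the geometries were optimised, and it serves as the reference for the next question. How far from it does each other level stand? Against that reference, from B3LYP-D3(BJ)/def2-SVP to M06-2X/6-31G(d)//B3LYP-D3(BJ)/def2-SVP the barrier, counted from the reactant at its lowest located minimum, rises by 6.7 kcal/mol; both barriers are in electronic energy in the gas phase. Next in the row, from B3LYP-D3(BJ)/def2-SVP to ωB97X-D/6-311+G(d,p)//B3LYP-D3(BJ)/def2-SVP the barrier, counted from the reactant at its lowest located minimum, rises by 6.4 kcal/mol; both barriers are in electronic energy in the gas phase. In the third comparison, from B3LYP-D3(BJ)/def2-SVP to ωB97X-D/def2-TZVP//B3LYP-D3(BJ)/def2-SVP the barrier, counted from the reactant at its lowest located minimum, rises by 6.0 kcal/mol; both barriers are in electronic energy in the gas phase.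

The surroundings of the molecule are the last thing varied around this saddle point. Does a continuum placed around the structures move the barrier, and by how much? Going from the gas phase to a conductor-like polarizable continuum model of acetonitrile at B3LYP-D3(BJ)/def2-SVP, in electronic energy, raises the barrier, counted from the reactant at its lowest located minimum, by 1.9 kcal/mol. Beside that value, going from the gas phase to the SMD (solvation model based on density) continuum model of acetonitrile at B3LYP-D3(BJ)/def2-SVP, in electronic energy, raises the barrier, counted from the reactant at its lowest located minimum, by 1.7 kcal/mol. For the last medium here, going from the gas phase to the SMD (solvation model based on density) continuum model of toluene at B3LYP-D3(BJ)/def2-SVP, in electronic energy, raises the barrier, counted from the reactant at its lowest located minimum, by 1.1 kcal/mol.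

That leaves the far end of the path. How do the two separate molecules stand against the ring they came from?

The step shows a reaction energy that comes to 8.7 kcal/mol between the minima at the two ends of the path, in electronic energy at B3LYP-D3(BJ)/def2-SVP in the gas phase.

The step has a reaction energy that comes to 11.6 kcal/mol between the minima at the two ends of the path, in electronic energy at ωB97M-V/def2-TZVP//B3LYP-D3(BJ)/def2-SVP in the gas phase.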